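The cyclobutyl member: `C1CC(/[CH:8]=[S+:9]/[O-:5])C1.FC(F)(F)[C:7]#[CH:4]>>FC(F)(F)[C:7]1=[CH:4][O:5][S:9][C@H:8]1C1CCC1`. The isopropyl member: `CC(C)/[CH:8]=[S+:9]/[O-:5].FC(F)(F)[C:7]#[CH:4]>>CC(C)[C@H:8]1[S:9][O:5][CH:4]=[C:7]1C(F)(F)F`. Read from left to right, both reactions drawn here are of one class: each is a 1,3-dipolar cycloaddition of a sulfine (a thiocarbonyl oxide) to an alkyne.

The cyclobutyl member and the isopropyl member share one alkyne, a terminal one: C4 carries hydrogen and C7 carries the trifluoromethyl group. The core of the sulfine is also common to them. In it, C8 is double-bonded to S9, and S9 carries O5; the drawing places a formal positive charge on S9 and a formal negative charge on O5, while C8 bears one hydrogen and one further group. In both members two bonds form, C8-C7 and O5-C4, each joining an end of the sulfine to an end of the alkyne. C8-S9 drops to a single bond, and C7-C4, a triple bond in the alkyne, is a double bond in the product. The one group that differs stands directly on C8, an atom that gains a bond: a cyclobutyl ring joined through one of its four ring carbons in the cyclobutyl member, an isopropyl group joined through its central carbon in the isopropyl member. Each product is a neutral five-membered ring, running S9, O5, C4, C7, C8 and back to S9.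

The barriers are given in electronic energy, in the gas phase; the energies at both levels rest on the geometries optimised at B3LYP-D3(BJ)/def2-SVP; at 1.0 kcal/mol or less a gap counts as too close to call; a barrier means, for both members, the height above the separated molecules. At M06-2X/def2-TZVP the barrier is 17.8 kcal/mol for the cyclobutyl member and 16.5 kcal/mol for the isopropyl member: the two lie 1.3 kcal/mol apart, and the isopropyl member has the lower barrier. The cyclobutyl member comes to a barrier of 17.5 kcal/mol at ωB97M-V/def2-TZVP, the isopropyl member to one of 16.2 kcal/mol, a gap of 1.3 kcal/mol with the isopropyl member as the lower. Set against M06-2X/def2-TZVP, ωB97M-V/def2-TZVP moves the cyclobutyl member's barrier by -0.3 kcal/mol and the isopropyl member's by -0.3 kcal/mol: taken as the isopropyl member's barrier less the cyclobutyl member's, the gap is -1.3 kcal/mol before the change and after, the same to the tenth. Taking the counted pairs of the class together, 566 pairs of 461 reactions, the median size of a barrier's move is 0.6 kcal/mol, that of a gap's move 0.2 kcal/mol; 0.5 kcal/mol or less is the move of eight gaps in ten; among the 259 pairs with a called gap at M06-2X/def2-TZVP the order is the same at ωB97M-V/def2-TZVP for 251, the other way round for none and too close to call for 8; this pair is among those counted. Where a further pair of the class comes in, the gap at M06-2X/def2-TZVP carries over to ωB97M-V/def2-TZVP as it is, within 0.5 kcal/mol in eight cases of ten; a barrier by itself moves by 0.6 kcal/mol in the median, at least twice as far as a gap (0.2 kcal/mol); what is counted is what the change of level does to a pair's gap, not the error of either level. With 0.0 kcal/mol, the move of this pair's gap lies within the allowance of 0.5 kcal/mol; the pair's order holds: the isopropyl member has the lower barrier at M06-2X/def2-TZVP and at ωB97M-V/def2-TZVP.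

How often such an estimate holds was counted on some computed cases of the class; for further cases it may hold less often.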